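Start with the drawing, as I do with any new substrate: `CO[C@@H:7]1[C:3](=O)[CH:4]=[C:5]1c1ccc(C(C)=O)cc1>>CO/[CH:7]=[C:5](\c1ccc(C(C)=O)cc1)[CH:4]=[C:3]=O`. The starting material is a four-membered ring with one carbonyl and one carbon-carbon double bond in it. C7 carries a methoxy group and a hydrogen, and it is bonded directly to the carbonyl carbon C3. C5, the other ring neighbour of C7, carries an aryl ring, and that aryl ring has an acetyl group para to the point of attachment. C4 carries a hydrogen and links C3 to C5.

As drawn, from left to right, this step is an electrocyclic ring opening of a cyclobutenone to a vinylketene.

Compare the two ends of the arrow. C3-C7 breaks, which opens the ring. C3-C4 rises to a double bond. C5-C7 rises to a double bond, and the methoxy group stays on its C7 end. C4-C5 drops to a single bond. C3 keeps its oxygen, and the chain now runs C7, C5, C4, C3.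

Anyone planning around this step has three questions. How high is the climb to the saddle point? How much does that figure move when the energy is worked out with another method on the same geometries? And where does the product stand against the starting material?

A barrier figure needs its ground rules. Here, barriers are counted from the reactant at its lowest located minimum; unless something else is named they are given in electronic energy, in the gas phase, at ωB97M-V/def2-TZVP//B3LYP-D3(BJ)/def2-SVP. The ring opening of this compound has a barrier in electronic energy above the reactant at its lowest located minimum at ωB97M-V/def2-TZVP//B3LYP-D3(BJ)/def2-SVP in the gas phase that comes to 25.6 kcal/mol.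

That is one number for one saddle point. The same saddle point and the same two minima can be rescored with other methods. On the geometries optimised at B3LYP-D3(BJ)/def2-SVP, the saddle point's and those of the minima on both sides, the barrier in electronic energy above the reactant at its lowest located minimum in the gas phase comes to 21.8 kcal/mol at B3LYP-D3(BJ)/def2-SVP, 20.6 kcal/mol at B3LYP-D3(BJ)/def2-TZVP, 26.2 kcal/mol at M06-2X/6-31G(d), 25.5 kcal/mol at ωB97X-D/def2-TZVP and 25.6 kcal/mol at ωB97M-V/def2-TZVP.

Now take the shifts one at a time, each against the method that produced the geometries. In electronic energy in the gas phase, the change from B3LYP-D3(BJ)/def2-SVP to B3LYP-D3(BJ)/def2-TZVP//B3LYP-D3(BJ)/def2-SVP lowers the barrier, counted from the reactant at its lowest located minimum, by 1.2 kcal/mol. By the same reckoning, in electronic energy in the gas phase, the change from B3LYP-D3(BJ)/def2-SVP to M06-2X/6-31G(d)//B3LYP-D3(BJ)/def2-SVP raises the barrier, counted from the reactant at its lowest located minimum, by 4.4 kcal/mol. The last comparison on hand is this one: in electronic energy in the gas phase, the change from B3LYP-D3(BJ)/def2-SVP to ωB97X-D/def2-TZVP//B3LYP-D3(BJ)/def2-SVP raises the barrier, counted from the reactant at its lowest located minimum, by 3.7 kcal/mol.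

That leaves the other end of the arrow, the open-chain vinylketene `CO/C=C(/C=C=O)c1ccc(C(C)=O)cc1`. The step shows a -1.4 kcal/mol reaction energy in electronic energy between the minima at the two ends of the path at B3LYP-D3(BJ)/def2-SVP in the gas phase. The path has a 0.9 kcal/mol reaction energy in electronic energy between the minima at the two ends of the path at ωB97M-V/def2-TZVP//B3LYP-D3(BJ)/def2-SVP in the gas phase.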